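The forecaster could see the drawn structures and the list of bonds that change; it could see no energy, no distance and no bond order. The step as drawn is `C[C@H:5]1[CH:3]=[C:4](c2cccc(Cl)c2)[CH2:9][C:8](=O)[O:6]1>>C/[CH:5]=[CH:3]/[C:4](c1cccc(Cl)c1)=[CH2:9].O=[C:8]=[O:6]`. The step drawn here, read from left to right, is a retro-hetero-Diels-Alder loss of carbon dioxide from a 3,6-dihydro-2-pyranone to a diene.

What does the drawing itself settle? The reactant holds a six-membered ring. Its atoms run O6, C8, C9, C4, C3, C5 and back to O6. C5 carries a methyl group, C4 carries the chlorophenyl ring, C9 is a methylene and C8 bears the carbonyl oxygen. C9-C8 breaks and C5-O6 breaks. C9-C4 rises to a double bond, C3-C5 rises to a double bond and O6-C8 rises to a double bond, while C4-C3 drops to a single bond. The drawing leaves open how far each breaking bond stretches at the top of the path, and how high that top is.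

The forecaster pictured one cyclic transition state roughly midway along the path. It reasoned that cleaving C5-O6 would develop partly cationic character at C5, and that the methyl group would stabilise it. C9-C8 should trail because it breaks at an unsubstituted methylene. The forecaster expected the carbon-oxygen bond to be stretched less in absolute terms than the carbon-carbon bond. The forecaster reasoned that the need to break two sigma bonds would set the height of the barrier.

Each of those points needs its number. Where does each breaking bond start? The starting ring has C9-C8 measuring 1.52 Å at the reactant end of the path and C5-O6 measuring 1.44 Å. What stands at the top of the path? For the carbon-carbon bond the calculation has C9-C8 measuring 1.69 Å at the transition state. The forecast of 2.30 Å for C9-C8 came out 0.61 Å too long. Beside it, the optimised structure has C5-O6 measuring 2.25 Å. The forecast of 2.05 Å for C5-O6 came out 0.20 Å too short.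

Does a length tell how much of a bond survives? For that a bond order is needed, and the bond orders are of Wiberg's kind, in the IAO basis and the charges are IAO charges, at B3LYP-D3(BJ)/def2-SVP. The breaking pair stands at C9-C8 with a bond order of 0.69 at the transition state and C5-O6 with a bond order of 0.24. Among the bonds whose order shifts, the same structure has C9-C4 with a bond order of 1.20, C3-C5 with a bond order of 1.46 and O6-C8 with a bond order of 1.48. The remaining ring bond shows C4-C3 with a bond order of 1.39.

How far along is each breaking bond, then? C9-C8 has covered 28% of the way to its product bond order, and C5-O6 has covered 73% of the way to its product bond order. The two breaking bonds have made 51% of their change in bond order on average. The blind forecast that the transition state would be central holds: this is a central transition state. What about the course of the path? The path has a single stage, and along the path C5-O6 changes before C9-C8.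

Only the height remains, and a height needs a convention. For the energies, unless something else is named, an energy here is an electronic energy at ωB97X-D/def2-SVP on geometries from B3LYP-D3(BJ)/def2-SVP in the gas phase, and a barrier is counted from the minimum at the reactant end of the path. Begin with the balance of the step: the computed ends give a reaction energy in electronic energy between the minima at the two ends of the path at ωB97X-D/def2-SVP//B3LYP-D3(BJ)/def2-SVP in the gas phase that comes to 5.0 kcal/mol. Does a surrounding continuum shift the top? Going from the gas phase to a conductor-like polarizable continuum model of acetonitrile at B3LYP-D3(BJ)/def2-SVP, in electronic energy, lowers the barrier, counted from the reactant at its lowest located minimum, by 2.4 kcal/mol. Going from the gas phase to the SMD (solvation model based on density) continuum model of toluene at B3LYP-D3(BJ)/def2-SVP, in electronic energy, moves the barrier, counted from the reactant at its lowest located minimum, by 0.5 kcal/mol, which counts as about the same. And how much hangs on the method chosen? The barrier in electronic energy above the minimum at the reactant end of the path in the gas phase, always with the saddle point and the minima on both sides as optimised at B3LYP-D3(BJ)/def2-SVP, comes to 31.8 kcal/mol at B3LYP-D3(BJ)/def2-SVP, 32.0 kcal/mol at B3LYP/6-31G(d), 28.9 kcal/mol at B3LYP-D3(BJ)/def2-TZVP, 34.4 kcal/mol at PBE0-D3(BJ)/def2-TZVP and 39.4 kcal/mol at ωB97X-D/def2-SVP. The blind forecast of 36.0 kcal/mol for the barrier in electronic energy above the minimum at the reactant end of the path at ωB97X-D/def2-SVP//B3LYP-D3(BJ)/def2-SVP in the gas phase came out 3.4 kcal/mol too low.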